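`C1CC1[C:5]#[N+:9][O-:8].COB(OC)[C:1]#[CH:7]>>COB(OC)[c:1]1[o:8][n:9][c:5](C2CC2)[cH:7]1`

`C1CC1[C:5]#[N+:9][O-:8].C[C:1]#[CH:7]>>C[c:1]1[o:8][n:9][c:5](C2CC2)[cH:7]1`

The two reactions drawn here belong to one class: read from left to right, each is a 1,3-dipolar cycloaddition of a nitrile oxide to an alkyne.

The dimethoxyboryl member and the methyl member start from the same nitrile oxide. A cyclopropyl ring sits on C5, C5 is triple-bonded to N9, and N9 carries a positive formal charge and holds O8, which carries a negative one. Each alkyne is terminal: C7 bears a hydrogen, and C1, at the other end of the triple bond, bears a substituent.

The bond work is the same in both reactions. Two bonds form, C5-C7 and O8-C1, and no bond is drawn as breaking outright. C5 and N9 stay bonded in the product, as do C1 and C7, each pair now joined by a ring bond that is no longer drawn triple.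

One group is changed, and it sits directly on C1, an atom that gains a new bond to O8. In the dimethoxyboryl member, C1 carries a boron atom with two methoxy groups on it. In the methyl member, C1 carries a methyl group.

Each product is an isoxazole, a five-membered ring that runs from C1 through O8, N9, C5 and C7 and back to C1. It has the cyclopropyl ring on C5, a hydrogen on C7 and the changed group on C1.

Either member's barrier starts from the separated molecules; every barrier below is computed at B3LYP-D3(BJ)/def2-SVP in the gas phase; both kinds of energy rest on the geometries computed at B3LYP-D3(BJ)/def2-SVP, and the harmonic frequencies are computed there too; gaps of 1.0 kcal/mol or less are left uncalled; zero-point-corrected means that the zero-point energy of the harmonic vibrations is added to the electronic energy.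

The dimethoxyboryl member's barrier stands at 5.4 kcal/mol and the methyl member's at 10.1 kcal/mol in electronic energy; the dimethoxyboryl member's is the lower by 4.7 kcal/mol.

In the zero-point-corrected energy, the dimethoxyboryl member has a barrier of 6.0 kcal/mol and the methyl member one of 10.8 kcal/mol; the dimethoxyboryl member's is the lower by 4.8 kcal/mol.

The barriers move by +0.6 kcal/mol for the dimethoxyboryl member and by +0.7 kcal/mol for the methyl member between electronic energy and the zero-point-corrected energy; taken as the methyl member's barrier less the dimethoxyboryl member's, the gap is +4.7 kcal/mol in electronic energy and +4.8 kcal/mol in the zero-point-corrected energy, a move of 0.1 kcal/mol.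

Over 101 counted pairs, made of 82 reactions of this class, the sizes of the moves have these medians: 0.6 kcal/mol for a barrier, 0.2 kcal/mol for a gap; for eight of ten gaps the move is 0.4 kcal/mol or less; counted over the 51 pairs whose gap is called in electronic energy: the same order in the zero-point-corrected energy in 49, the other order in none, too close to call in 2; this pair is among those counted.

For a further pair of this class, the gap in the zero-point-corrected energy is estimated as the gap in electronic energy, plus or minus 0.4 kcal/mol in eight cases of ten; the barriers themselves move at least twice as far: 0.6 kcal/mol in the median against 0.2 kcal/mol; how true the harmonic treatment is lies outside these numbers.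

For this pair the gap's move is 0.1 kcal/mol: within the 0.4 kcal/mol that covers eight cases of ten; the order of the two holds, with the dimethoxyboryl member the lower in electronic energy as in the zero-point-corrected energy.

How often such an estimate holds was counted on some computed cases of the class; for further cases it may hold less often.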